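How far is the barrier of this step corrected, and what margin do I keep on a further step of its class?

Let us begin with the groups at the reacting atoms, as the drawing gives them: `O=[S:5]1(=O)[CH2:6][CH:7]=[CH:4][CH:10]=[C:3](c2ccccc2Cl)[CH2:9]1>>O=[S:5]=O.Clc1ccccc1[C:3](/[CH:10]=[CH:4]\[CH:7]=[CH2:6])=[CH2:9]`. As drawn, from left to right, this step is a cheletropic loss of sulfur dioxide from a 2,7-dihydrothiepine 1,1-dioxide to a hexa-1,3,5-triene whose middle double bond is cis along the chain.

In the reactant the seven-membered ring runs S5, C6, C7, C4, C10, C3, C9 and back to S5. S5 bears two oxygen atoms, each joined to it by a double bond, and its ring neighbours are C6 and C9. Both of these carbons are methylene groups. C6 is bonded to C7, one end of the C7-C4 double bond. C9 is bonded to C3, which belongs to the C10-C3 double bond and also bears a phenyl ring with chlorine on the carbon next to the point of attachment. C4-C10 is the single bond between the two double bonds of the ring.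

Two bonds break in this step: C6-S5 and C9-S5. S5 and its two oxygen atoms make up the product `O=S=O`, sulfur dioxide. The other product is the open chain `[CH2:6]=[CH:7]/[CH:4]=[CH:10]\[C:3](=[CH2:9])c1ccccc1Cl`. In it, C6-C7 rises to a double bond, C4-C10 rises to a double bond and C3-C9 rises to a double bond. C7-C4 drops to a single bond, and C10-C3 drops to a single bond. C6 and C9 become the two methylene ends of the chain.

Measured from the reactant at its lowest located minimum, the two barriers share one level, B3LYP-D3(BJ)/def2-SVP in the gas phase, which also gave geometries and harmonic frequencies; in this class one molecule passes through the saddle point. A barrier with zero-point energy is the electronic barrier plus the change in the energy that vibrations retain at absolute zero. This step's barrier is 19.3 kcal/mol in electronic energy and 16.8 kcal/mol with zero-point energy: a correction of -2.5 kcal/mol. Counted over 109 of the class's steps, the correction has a median of -2.7 kcal/mol; the middle four fifths reach from -3.0 kcal/mol to -2.5 kcal/mol; the step told here lies at the upper end of that range. With only the electronic barrier of a further step in hand: take off 2.7 kcal/mol, keep 0.3 kcal/mol as margin; at least four of five counted steps lay inside. The rule's answer for this step is 16.6 kcal/mol, the calculated barrier 16.8 kcal/mol; they part by 0.2 kcal/mol: inside the margin. This step's electronic barrier is better taken from ωB97M-V/def2-TZVP, which on the same geometries gives 36.8 kcal/mol.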